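Start with what sits on the reacting atoms in `C/[N:5]=[N:3]/[CH2:9][C:8](N)=O`. C8 is a carbonyl carbon that carries an oxygen and an amino group, and it is joined to the methylene carbon C9. C9 is bonded to N3, N3 is drawn with a double bond to N5, and N5 bears a methyl group. In the product `C[N:5]([N:3]=[CH2:9])[C:8](N)=O` the same carbonyl carbon is attached to N5, and C9 is a terminal methylene drawn with a double bond to N3. Read side by side, the two drawings say what has to happen. C8-N5 forms. C9-C8 breaks. C9-N3 rises to a double bond. N3-N5 drops to a single bond. The whole amide group moves from carbon to the nitrogen two atoms along, and the reacting atoms C8, C9, N3 and N5 form a ring of four atoms at the transition state.

What would one expect from the drawings alone? The forecaster reasoned that an acyl carbon is electrophilic, so that the lone pair on N5 could begin to add to it while the old bond was still in place. It thought that the negative charge left on C9 would spread into the azo unit as the hydrazone double bond developed. The forecaster concluded that C8-N5 would change before C9-C8, and it pictured a path in two stages around one saddle point. The forecaster judged that the product should lie under the reactant, and it reasoned that the four-centre geometry would push the transition state toward the middle, so a central one was expected. The barrier was expected to be paid for a poorly nucleophilic azo nitrogen and for a carbanion that would have to be made at C9.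

Now to the path itself, with two conventions set down at the outset. On energies: unless something else is named, an energy here is an electronic energy at B3LYP-D3(BJ)/def2-SVP in the gas phase, and a barrier is counted from the minimum at the reactant end of the path. On bonding: by bond order is meant the Wiberg bond order in the IAO basis, by charge the IAO charge.

Where does the top of the path lie, and where do the carbonyl carbon's two bonds stand there? In the calculation, 32% into the stretch of the path in which the bonds change, the electronic energy at B3LYP-D3(BJ)/def2-SVP in the gas phase stands at 56.9 kcal/mol above the minimum at the reactant end of the path; C8-N5 is 1.64 Å long (bond order 0.65), C9-C8 is 1.98 Å long (0.50). The climb to that point comes out as a barrier of 56.9 kcal/mol in electronic energy above the minimum at the reactant end of the path at B3LYP-D3(BJ)/def2-SVP in the gas phase. A single-point check on the same geometry yields a barrier of 57.7 kcal/mol in electronic energy above the minimum at the reactant end of the path at ωB97M-V/def2-TZVP//B3LYP-D3(BJ)/def2-SVP in the gas phase. Against that height, the blind forecast of 40.0 kcal/mol for the barrier in electronic energy above the minimum at the reactant end of the path at B3LYP-D3(BJ)/def2-SVP in the gas phase lies 16.9 kcal/mol under the calculated value.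

As for the place of the saddle point, the blind forecast that the transition state would be central holds: judged by how far the bond changes have come, the transition state is central.

The next thing to look at is the sequence of the two bonds at C8. The forecast that C8-N5 would change before C9-C8 along the path has the numbers leaning its way: they put C8-N5 ahead, though not by enough on every measure for a firm call. On the number of stages, the forecast that the path would run in two stages does not hold: the path has a single stage.

What remains is the product end, where the amide group has settled on nitrogen and the methylene carbon has been left on its own side of the molecule. The question there is how the energy compares with the starting minimum and how long the two bonds of C8 have become. At the close of the path, 100% into the stretch of the path in which the bonds change, the electronic energy at B3LYP-D3(BJ)/def2-SVP in the gas phase stands at 0.7 kcal/mol below the minimum at the reactant end of the path; C8-N5 is 1.45 Å long (bond order 0.93), C9-C8 is 2.78 Å long (0.00).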